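The forecaster could see the two drawn molecules, the list of bonds that change, and the question put to it. It could see no energy, no distance and no bond order from the calculation.

What do the drawings show? To name the two molecules, partner A is `[CH2:4]=[N+:3](C)[N-:1]C(=O)OC`, which bears N1, N3 and C4, and partner B is `C[C:5]#[C:2]COC`, which bears C2 and C5. In partner A the methylene carbon C4 is double-bonded to the cationic N3, which bears a methyl group and is joined to the anionic N1, and N1 carries the methyl ester group. In partner B the triple bond runs from C2, which holds the methoxymethyl group, to C5, which holds a methyl group. C4-C2 forms and N1-C5 forms, so a five-membered ring closes in the product `COCC1=C(C)N(C(=O)OC)N(C)C1`.

How long should the two new contacts be at the saddle point? The forecaster reasoned that the ester group draws the negative charge of N1 into its carbonyl, and that N1 would therefore be a muted nucleophile. It thought that C4, next to the cationic nitrogen, would be the more reactive end. On the alkyne it mistakenly expected C2 to be somewhat more exposed beside the methoxymethyl group, which is in fact at least as bulky as methyl, and it expected the methyl group to shield C5 slightly. The forecaster concluded that the carbon-carbon contact should be shorter than the nitrogen-carbon contact, and that both should still lie beyond ordinary bond lengths.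

How high should the barrier be? The forecaster argued that the ester group stabilises the dipole at some cost in reactivity, and that the alkyne would bring no help of its own. It judged that the pairing would be poorly matched electronically, yet it expected the dipole to remain reactive. A moderate barrier was expected.

Where on the path should the saddle point lie? The forecaster reasoned that the new bonds would still be long and the triple bond only partly rehybridised, and it guessed a central transition state.

Now the calculation, beginning with geometry. The optimised saddle point has a C4-C2 distance of 2.18 Å at the transition state. The forecast of 2.18 Å for C4-C2 came out exactly right, which counts as a hit. The other contact appears as an N1-C5 distance of 2.38 Å. For this nitrogen-carbon contact, the forecast of 2.42 Å for N1-C5 came out 0.04 Å too long, which counts as a hit.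

Next the energy. As a convention, energies are given in electronic energy at ωB97M-V/def2-TZVP//B3LYP-D3(BJ)/def2-SVP in the gas phase, unless something else is named, and a barrier is counted from the complex of the two partners. The computed climb is a barrier in electronic energy above the complex of the two partners at ωB97M-V/def2-TZVP//B3LYP-D3(BJ)/def2-SVP in the gas phase that comes to 14.5 kcal/mol. On that height, the blind forecast of 21.0 kcal/mol for the barrier in electronic energy above the complex of the two partners at ωB97M-V/def2-TZVP//B3LYP-D3(BJ)/def2-SVP in the gas phase came out 6.5 kcal/mol too high.

How far have the bonds come? Here by bond order is meant the Wiberg bond order in the IAO basis, by charge the IAO charge, at B3LYP-D3(BJ)/def2-SVP. In these terms C4-C2 stands at 32% of its change in bond order at the transition state, and N1-C5 stands at 20% of its change in bond order. Over both, on average the two forming bonds stand at 26% of their change in bond order. Concerning the place of the saddle point on the path: the blind forecast that the transition state would be central does not hold: the transition state is early.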